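Which bonds change between the named atoms in `CC[S@:1]([CH2:7][CH3:8])=[N:6]C(=O)c1ccc(Cl)cc1>>[CH2:8]=[CH2:7].CC[S:1][NH:6]C(=O)c1ccc(Cl)cc1`, and what barrier does the step carry?

Answer. The sulfur S1 of `CC[S:1]([CH2:7][CH3:8])=[N:6]C(=O)c1ccc(Cl)cc1` bears two ethyl groups and is drawn with a double bond to the nitrogen N6. N6 bears a carbonyl carbon, and that carbon is joined to a benzene ring with a chlorine atom para to it. The labels mark one of the two ethyl groups: its methylene carbon C7 is bonded to S1, and its methyl carbon C8 holds H8. As drawn, from left to right, this step is a syn elimination of a sulfilimine over five centres, the nitrogen taking the beta hydrogen, giving an alkene and a sulfenamide.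

The products are `[CH2:8]=[CH2:7]`, made up of C7 and C8, and `CC[S:1][NH:6]C(=O)c1ccc(Cl)cc1`, in which S1 bears the unlabelled ethyl group and a single bond to N6, while N6 bears the former H8 and the acyl group. The five centres are S1, C7, C8, H8 and N6. H8 passes from C8 to N6: H8-N6 forms and H8-C8 breaks. C7-S1 breaks as well, and C8-C7 rises to a double bond. The sulfur-nitrogen bond is drawn double in the reactant and single in the sulfenamide. S1 has three neighbours in the reactant, two carbons and N6, and two in the sulfenamide, one carbon and N6. N6 has two neighbours in the reactant and three in the sulfenamide. C8 bears three hydrogens in the reactant and two in the alkene.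

One level serves throughout, B3LYP-D3(BJ)/def2-SVP, and the energies are electronic; every barrier is taken from the reactant at its lowest located minimum; nothing was optimised in a solvent model: the gas-phase geometries are kept, and the energy in such a model is computed on them as they are. The barrier of this step is 26.2 kcal/mol in the gas phase, 28.2 kcal/mol in a conductor-like polarizable continuum model of acetonitrile, a shift of +2.0 kcal/mol with the change of medium. In the class as counted, 75 steps, the barrier shifts by a median of +3.2 kcal/mol, in eight of ten steps by +1.2 kcal/mol to +4.6 kcal/mol; this step is one of the counted; it lies within that span. If a further step of this class is in question, the estimate of the barrier in the conductor-like model of acetonitrile is the value in the gas phase plus 3.2 kcal/mol, in most cases within 2.0 kcal/mol (so far does the span reach from its median); the margin takes up the spread of the shift: how near a continuum model comes to a real solvent is another matter; at 2.0 kcal/mol the margin is over half of the median's 3.2 kcal/mol: the rule says which way the barrier shifts rather than how far. On the present step 26.2 kcal/mol plus 3.2 kcal/mol comes out at 29.4 kcal/mol, while the conductor-like model of acetonitrile gives 28.2 kcal/mol, a distance of 1.2 kcal/mol, inside the margin; without the 3.2 kcal/mol of the rule the gap is 2.0 kcal/mol.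

How often such an estimate holds was counted on some computed cases of the class; for further cases it may hold less often.

This step's gas-phase barrier is better taken from ωB97M-V/def2-TZVP, which on the same geometries gives 36.4 kcal/mol.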